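I start with what is drawn. The azide `C[Si](C)(C)[N:7]=[N+:2]=[N-:4]` carries a trimethylsilyl group on N7. N2 is the middle nitrogen and N4 the free end. The acrylate `[CH2:3]=[CH:9]C(=O)OC` has its ester group on C9, and C3 is a bare methylene end. N7-C9 forms and N4-C3 forms, so a ring closes. The reacting atoms make a ring of five at the saddle point, with the ester carbonyl group s-trans to the reacting double bond beside it, and the product is `COC(=O)[C@H]1CN=NN1[Si](C)(C)C`.

How high should the climb be? The forecaster reasoned that the ester polarises the alkene and makes the methylene end the electrophilic one. It mistook the free end of the azide for the nucleophilic atom of the dipole, which in an azide is the substituted nitrogen. On that mistaken premise the pairing as drawn would be the electronically suited one, and the forecaster expected a barrier somewhat under that of an unactivated alkene. The silyl group was expected to help through added donation, but the forecaster thought that its size near the ester-bearing carbon would cost something. It expected the s-trans shape to lie slightly above the alternative. For the reaction energy the forecaster reasoned that two new sigma bonds should outweigh the pi bonds given up.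

Now I need a convention: what follows is electronic energy at ωB97M-V/def2-TZVP on geometries from B3LYP-D3(BJ)/def2-SVP in the gas phase wherever nothing else is named, with each barrier counted from the separated molecules. For this saddle point I get a 19.1 kcal/mol barrier in electronic energy above the separated molecules at ωB97M-V/def2-TZVP//B3LYP-D3(BJ)/def2-SVP in the gas phase. On the height, the blind forecast of 19.0 kcal/mol for the barrier in electronic energy above the separated molecules at ωB97M-V/def2-TZVP//B3LYP-D3(BJ)/def2-SVP in the gas phase lies 0.1 kcal/mol under the calculated value and counts as a hit. The other end of the path shows a -23.4 kcal/mol reaction energy in electronic energy between the separate, relaxed molecules of the two sides at ωB97M-V/def2-TZVP//B3LYP-D3(BJ)/def2-SVP in the gas phase. The blind forecast of -27.0 kcal/mol for the reaction energy in electronic energy between the separate, relaxed molecules of the two sides at ωB97M-V/def2-TZVP//B3LYP-D3(BJ)/def2-SVP in the gas phase lies 3.6 kcal/mol under the calculated value.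

Next I change the kind of energy, one step at a time. With zero-point energy I find a 20.5 kcal/mol barrier in electronic energy with zero-point energy above the separated molecules at ωB97M-V/def2-TZVP//B3LYP-D3(BJ)/def2-SVP in the gas phase. Enthalpy comes next, with a 19.8 kcal/mol barrier in enthalpy above the separated molecules at ωB97M-V/def2-TZVP//B3LYP-D3(BJ)/def2-SVP in the gas phase. Then free energy, where the same saddle point stands for a 34.3 kcal/mol barrier in free energy (harmonic, 1 atm) above the separated molecules at ωB97M-V/def2-TZVP//B3LYP-D3(BJ)/def2-SVP in the gas phase. The treatment of low modes after Grimme lets each vibration's entropy lie between that of a harmonic oscillator and that of a free rotor, closer to the rotor the softer the vibration, while zero-point energy and enthalpy stay harmonic. Treated that way, the calculation has a 34.8 kcal/mol barrier in free energy (low modes after Grimme, 1 atm) above the separated molecules at ωB97M-V/def2-TZVP//B3LYP-D3(BJ)/def2-SVP in the gas phase. At the other standard state it is a 32.9 kcal/mol barrier in free energy (low modes after Grimme, 1 M) above the separated molecules at ωB97M-V/def2-TZVP//B3LYP-D3(BJ)/def2-SVP in the gas phase.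

Last, I move the starting point of the count. From the complex I read a 24.6 kcal/mol barrier in electronic energy above the complex of the two partners at ωB97M-V/def2-TZVP//B3LYP-D3(BJ)/def2-SVP in the gas phase.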